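In `[CH2:9]=[S+:7][O-:6].C[C:5](C)=[CH:8]c1ncco1>>C[C:5]1(C)[O:6][S:7][CH2:9][C@@H:8]1c1ncco1` the bonds to be made are C9-C8 and O6-C5. As drawn, from left to right, this step is a 1,3-dipolar cycloaddition of a sulfine (a thiocarbonyl oxide) to an alkene.

Which atoms of the sulfine `[CH2:9]=[S+:7][O-:6]` take part? Its chain runs from the methylene carbon C9 through the sulfur S7 to the oxygen O6. C9 carries two hydrogens and is drawn with a double bond to S7. S7 bears the formal positive charge and O6 the formal negative one. The ends of this chain, C9 and O6, each receive a new partner; S7 receives none.

What does the alkene `C[C:5](C)=[CH:8]c1ncco1` bring? Its double bond joins C5 and C8. C5 carries two methyl groups and no hydrogen. C8 carries one hydrogen and an oxazole ring, attached through the ring carbon that lies between the ring nitrogen and the ring oxygen. That ring stands outside the bonds that change.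

Which end meets which? The methylene carbon C9 bonds to C8, the carbon with the oxazole ring. O6 bonds to C5, the carbon with the two methyl groups. At the saddle point the reacting atoms form a ring of five atoms, and the shape is exo.

What becomes of the drawn double bonds? C9-S7 drops to a single bond, and C8-C5 drops to a single bond. S7-O6 is drawn single on both sides.

What is new in the product `C[C:5]1(C)[O:6][S:7][CH2:9][C@@H:8]1c1ncco1`? A five-membered ring runs through C5, O6, S7, C9 and C8. The formal charges are gone, and C8 is a stereocentre, drawn with one configuration.

Electronic energies in the gas phase, barriers from the separated molecules; both levels on geometries from B3LYP-D3(BJ)/def2-SVP. At M06-2X/def2-TZVP this step's barrier is 18.5 kcal/mol, at ωB97M-V/def2-TZVP 18.5 kcal/mol: a move by 0.0 kcal/mol. Among the 423 steps of its class computed alike the median move is +0.3 kcal/mol; between -0.3 kcal/mol and +0.8 kcal/mol lie eight of ten: this step lies inside that span. The class's median move, +0.3 kcal/mol, is small: what counts on a next step of this class computed alike is the allowance: the barrier at M06-2X/def2-TZVP with the median added came within 0.6 kcal/mol of the barrier at ωB97M-V/def2-TZVP in eight of ten or more of these steps. For this step too the sum came within the allowance: 18.8 kcal/mol, 0.3 kcal/mol from its barrier at ωB97M-V/def2-TZVP.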